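Which carbon of `C=C(C)C` ends up on the oxygen of `C=[N+]([O-])CC(=O)OC`, and how high is the barrier each way?

Good question; let us begin with the drawings and see what sits where. The nitrone is `COC(=O)C[N+:6](=[CH2:1])[O-:8]`. Its two reacting ends are C1, a methylene end double-bonded to N6, and O8, which carries the negative formal charge. N6 carries the positive formal charge, and on it stands a methylene group that leads on to the ester group. The other partner is `C[C:3](C)=[CH2:5]`. Its double bond joins C5, a methylene end, to C3, which bears two methyl groups.

Each end of the nitrone has to take one end of the alkene, and that gives a fork with two ways of pairing them. On the substituted carbon at oxygen path, drawn as `COC(=O)C[N+:6](=[CH2:1])[O-:8].C[C:3](C)=[CH2:5]>>COC(=O)C[N:6]1[CH2:1][CH2:5][C:3](C)(C)[O:8]1`, C1-C5 forms and O8-C3 forms. On the substituted carbon at carbon path, drawn as `COC(=O)C[N+:6](=[CH2:1])[O-:8].C[C:3](C)=[CH2:5]>>COC(=O)C[N:6]1[CH2:1][C:3](C)(C)[CH2:5][O:8]1`, C1-C3 forms and O8-C5 forms. Each product is a five-membered ring with N6 and O8 bonded to each other. The two methyl groups stand on the ring carbon beside O8 in one product, and on the ring carbon between two methylene groups in the other. On both paths C1-N6 drops to a single bond, and the old alkene bond drops to a single bond as well.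

What would one expect from the structures alone? The forecaster reasoned that the ester group would pull electron density away from the nitrone. The forecaster thought that the main orbital interaction would then run from the filled pi orbital of the alkene into the empty orbital of the nitrone. The forecaster reasoned that the two methyl groups would push density from C3 onto C5, and that the empty orbital would be largest at C1. The forecaster expected that the best overlap would pair C1 with C5 and leave O8 for C3. The forecaster argued that a partial positive charge would sit best on the tertiary carbon C3. The forecaster thought that a bond from C1 to C3 would have to form against the two methyl groups. The forecaster expected that the substituted carbon at oxygen path would have the lower barrier, and it judged that the unsubstituted C1 would limit the gap.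

For energies, the setting, unless another is named: electronic energy, ωB97M-V/def2-TZVP//B3LYP-D3(BJ)/def2-SVP, the gas phase, with a barrier measured from the separated molecules. On the ordering of the barriers, the blind forecast that the substituted carbon at oxygen path would have the lower barrier holds: the barrier in electronic energy above the separated molecules at ωB97M-V/def2-TZVP//B3LYP-D3(BJ)/def2-SVP in the gas phase on the substituted carbon at carbon path, 16.4 kcal/mol, is higher than that on the substituted carbon at oxygen path, 12.1 kcal/mol. The blind forecast of 4.0 kcal/mol for the gap by which the substituted carbon at oxygen path would lie below the other, both barriers taken in electronic energy above the separated molecules at ωB97M-V/def2-TZVP//B3LYP-D3(BJ)/def2-SVP in the gas phase, came out 0.3 kcal/mol too small, which counts as a hit.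

The substituted carbon at oxygen path is favoured over the substituted carbon at carbon path, of the paths computed. Stated directly, the barrier in electronic energy above the separated molecules at ωB97M-V/def2-TZVP//B3LYP-D3(BJ)/def2-SVP in the gas phase of the substituted carbon at oxygen path lies 4.3 kcal/mol below that of the substituted carbon at carbon path.

What do the two saddle points look like? On both paths the reacting atoms form a ring of five atoms at the transition state. Bond orders are Wiberg bond orders in the IAO basis and charges are IAO charges, at B3LYP-D3(BJ)/def2-SVP. The transition state is early in both paths.

Take the forming bonds one path at a time. C1-C5 has covered 39% of the way to its product bond order at the transition state of the substituted carbon at oxygen path, and O8-C3 has covered 30% of the way to its product bond order. Across the fork, C1-C3 has covered 41% of the way to its product bond order at the transition state of the substituted carbon at carbon path, and O8-C5 has covered 36% of the way to its product bond order.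

And the charges on the two reacting ends of the nitrone? The charge on C1 at the transition state of the substituted carbon at carbon path, -0.19 e, and that at the transition state of the substituted carbon at oxygen path, -0.18 e, are about the same. At the other end, the charge on O8 at the transition state of the substituted carbon at oxygen path, -0.47 e, is more negative than that at the transition state of the substituted carbon at carbon path, -0.44 e.

Beyond the saddle points lie the products, and the reaction energy in electronic energy between the separate, relaxed molecules of the two sides at ωB97M-V/def2-TZVP//B3LYP-D3(BJ)/def2-SVP in the gas phase on the substituted carbon at carbon path, -35.3 kcal/mol, is higher than that on the substituted carbon at oxygen path, -40.2 kcal/mol. Finally, the barrier in electronic energy above the separated molecules at B3LYP-D3(BJ)/def2-SVP in the gas phase on the substituted carbon at carbon path, 10.6 kcal/mol, is higher than that on the substituted carbon at oxygen path, 5.6 kcal/mol.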